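In `CCO[C@@H:7]([CH2:9][CH:2]=[CH2:5])[CH:6]=[CH2:3]>>CCO/[CH:7]=[CH:6]/[CH2:3][CH2:5][CH:2]=[CH2:9]`, an ethoxy group sits on C7, one of the six reacting carbons, and its oxygen is the one heteroatom in the molecule. C7 also bears one hydrogen and two carbon arms. It is a stereocentre as drawn. One arm is a vinyl group made of C6 and C3, with C3 as its methylene end. The other arm is an allyl group: the methylene carbon C9, then C2, then the methylene end C5. The other five reacting carbons carry hydrogen alone beyond the chain, and the ethyl part of the ethoxy group stands outside the reacting atoms. The step drawn here, read from left to right, is a Cope rearrangement.

The reactant is an open chain with two carbon-carbon double bonds, C5-C2 and C6-C3. The single bond C9-C7 lies in the middle of the chain that links them. In this step, C9-C7 breaks, and a new bond, C5-C3, forms between the two methylene ends. C5-C2 drops to a single bond. C6-C3 drops to a single bond. C2-C9 rises to a double bond. C7-C6 rises to a double bond. At the saddle point, the six reacting atoms form a ring in the shape of a chair. The product is again an open chain. In it, C7 carries the ethoxy group and one hydrogen, and C6 carries one hydrogen and the chain through C3 and C5, with the ethoxy group and that chain on opposite sides of the double bond as drawn. C7 is no longer a stereocentre. C2 and C9 end the chain as a vinyl group, with C9 as its methylene end.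

Both barriers are electronic energies in the gas phase, counted from the reactant at its lowest located minimum, on geometries from B3LYP-D3(BJ)/def2-SVP. At M06-2X/def2-TZVP this step's barrier is 36.8 kcal/mol, at ωB97M-V/def2-TZVP 39.4 kcal/mol: a move by +2.6 kcal/mol. Eight of ten of the 506 steps of its class computed alike show a move between +1.8 kcal/mol and +2.8 kcal/mol, with a median of +2.2 kcal/mol: this step lies inside that span. For a next step of this class computed alike: add the class's median to the barrier at M06-2X/def2-TZVP and allow for 0.6 kcal/mol: so near the sum came to the barrier at ωB97M-V/def2-TZVP in eight of ten or more of these steps. For this step the sum is 39.0 kcal/mol and the barrier at ωB97M-V/def2-TZVP 39.4 kcal/mol: 0.4 kcal/mol apart, within the allowance.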